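Two bonds have to break in `C[C@@]1(CO)C[C@H:9]2[C:7](=O)[O:6][C@@H:8]1[CH:2]=[CH:5]2>>O=[C:7]=[O:6].C[C@@]1(CO)C[CH:9]=[CH:5][CH:2]=[CH:8]1`: C9-C7 and C8-O6. No bond forms between atoms that start apart. What gets made comes from bonds already there. O6-C7 rises to a double bond, C9-C5 rises to a double bond, C2-C8 rises to a double bond, and C5-C2 drops to a single bond.

I read the reactant. C7 is the carbonyl carbon of an ester bridge, joined directly to C9 and through O6 to C8. C9 and C8 belong to a six-membered ring of carbons, which also holds C5, C2, a methylene and the carbon bearing the methyl and hydroxymethyl groups. C7 and O6 leave as carbon dioxide, and that ring stays behind with two double bonds, C9-C5 and C2-C8.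

The step drawn here, read from left to right, is a retro-Diels-Alder loss of carbon dioxide from the bicyclic adduct of a 2-pyrone and an alkene.

Now the calculation. The saddle point and the minima on both sides were optimised at B3LYP-D3(BJ)/def2-SVP, and every other level is a single point on those geometries. How high is the barrier at each level? What does each change of level do to it? For the energies I fix the setting: the setting, unless another is named: electronic energy, B3LYP-D3(BJ)/def2-SVP, the gas phase; a barrier is measured from the reactant at its lowest located minimum.

I take the shifts one at a time. The level with the same basis set comes up first.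

Going from B3LYP-D3(BJ)/def2-SVP to B3LYP/def2-SVP//B3LYP-D3(BJ)/def2-SVP, in electronic energy in the gas phase, moves the barrier, counted from the reactant at its lowest located minimum, by 0.2 kcal/mol, which counts as about the same.

Next is the level with the same functional and another basis set.

Going from B3LYP-D3(BJ)/def2-SVP to B3LYP-D3(BJ)/6-31G(d)//B3LYP-D3(BJ)/def2-SVP, in electronic energy in the gas phase, moves the barrier, counted from the reactant at its lowest located minimum, by 0.9 kcal/mol, which counts as about the same.

Then I change both functional and basis set.

Going from B3LYP-D3(BJ)/def2-SVP to ωB97X-D/6-311+G(d,p)//B3LYP-D3(BJ)/def2-SVP, in electronic energy in the gas phase, raises the barrier, counted from the reactant at its lowest located minimum, by 4.1 kcal/mol.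

Now the barriers themselves, starting where the geometries were made. The step has a 30.3 kcal/mol barrier in electronic energy above the reactant at its lowest located minimum at B3LYP-D3(BJ)/def2-SVP in the gas phase. The first single point gives a 30.5 kcal/mol barrier in electronic energy above the reactant at its lowest located minimum at B3LYP/def2-SVP//B3LYP-D3(BJ)/def2-SVP in the gas phase. The second single point returns a 29.4 kcal/mol barrier in electronic energy above the reactant at its lowest located minimum at B3LYP-D3(BJ)/6-31G(d)//B3LYP-D3(BJ)/def2-SVP in the gas phase. The third single point comes to a 34.4 kcal/mol barrier in electronic energy above the reactant at its lowest located minimum at ωB97X-D/6-311+G(d,p)//B3LYP-D3(BJ)/def2-SVP in the gas phase.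

What about the two ends of the path? I set carbon dioxide and the ring product against the reactant, in the same order of levels. I start with a reaction energy of -3.7 kcal/mol in electronic energy between the separate, relaxed molecules of the two sides at B3LYP-D3(BJ)/def2-SVP in the gas phase. Next comes a reaction energy of -10.2 kcal/mol in electronic energy between the separate, relaxed molecules of the two sides at B3LYP/def2-SVP//B3LYP-D3(BJ)/def2-SVP in the gas phase. After it stands a reaction energy of -2.3 kcal/mol in electronic energy between the separate, relaxed molecules of the two sides at B3LYP-D3(BJ)/6-31G(d)//B3LYP-D3(BJ)/def2-SVP in the gas phase. I close with a reaction energy of -6.1 kcal/mol in electronic energy between the separate, relaxed molecules of the two sides at ωB97X-D/6-311+G(d,p)//B3LYP-D3(BJ)/def2-SVP in the gas phase.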